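`CO[B:6](OC)[CH2:2]/[CH:4]=[CH:5]/Cl.[CH2:1]=[O:9]`

Two methoxy groups and the methylene carbon C2 sit on boron B6 of the boronate `CO[B:6](OC)[CH2:2]/[CH:4]=[CH:5]/Cl`. C2 is joined to C4, C4 is double-bonded to C5, and C5 carries a chlorine atom and one hydrogen, which makes C2, C4 and C5 a three-carbon chain with chlorine at its far end from boron. The second molecule is formaldehyde, `[CH2:1]=[O:9]`, whose carbon C1 carries two hydrogens and is double-bonded to O9. In one step, the reacting atoms B6, C2, C4, C5, C1 and O9 form a ring of six atoms at a boat-shaped transition state. C5-C1 forms between the chlorine-bearing carbon and the formaldehyde carbon, B6-O9 forms between boron and the formaldehyde oxygen, and C2-B6 breaks. C4-C2 rises to a double bond, while C5-C4 and O9-C1 each drop to a single bond. In the product `CO[B:6](OC)[O:9][CH2:1][C@H:5](Cl)[CH:4]=[CH2:2]`, C5 bears chlorine, hydrogen, C1 and a new vinyl group made of C4 and C2, and it is drawn with one configuration. B6 now bears three oxygen atoms, and C1 is a methylene group between C5 and O9. For this reaction's class there is a card (the numbers of one class's reactions, counted together), made from 37 reactions that we computed ourselves; as drawn, each is an allylboration of an aldehyde; these reactions all pair 2-allyl-1,3,2-dioxaborolane with an aliphatic aldehyde, or a dimethyl allylic boronate with an aliphatic aldehyde or oxazole-2-carbaldehyde; the card takes, of each reaction, the path that passes through a boat-shaped saddle point. At ωB97M-V/def2-TZVP//B3LYP-D3(BJ)/def2-SVP in the gas phase, all energies are electronic; a barrier counts from the separated molecules. The card's median barrier is 11.7 kcal/mol, and eight of ten of its barriers lie between 9.1 kcal/mol and 14.3 kcal/mol. With each member left out in turn, the median of the others misses its barrier by 1.8 kcal/mol on the mean and comes within two kcal/mol for 62% of them. The card's estimate for this reaction, made without it, comes to 11.7 kcal/mol. This reaction's own calculation finds a barrier of 10.6 kcal/mol. Held against the range that eight in ten of the card's barriers fill, this barrier lies inside it. The estimate is 1.1 kcal/mol too high; this miss is smaller than the card's mean error, 1.8 kcal/mol. At the saddle point, eight of ten of the card's reactions show C5-C1 at 2.22 Å to 2.38 Å; estimate 2.28 Å, calculation 2.24 Å; eight of ten of the card's reactions show B6-O9 at 1.52 Å to 1.62 Å; estimate 1.57 Å, calculation 1.56 Å; eight of ten of the card's reactions show C2-B6 at 1.72 Å to 1.81 Å; estimate 1.77 Å, calculation 1.77 Å.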